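`C[C@H:2]1[CH:8]=[C:9](C2OCCO2)[CH2:6][S:5]1(=O)=O`

I begin with the ring. The ring containing sulfur has five atoms. S5 carries two oxygens and is bonded to C2 and C6. C2 bears a methyl group. C6 is a methylene carbon. C8 and C9 share the ring's double bond, and C9 also bears a second ring, one with two oxygen atoms.

Now the whole change as drawn: `C[C@H:2]1[CH:8]=[C:9](C2OCCO2)[CH2:6][S:5]1(=O)=O>>C/[CH:2]=[CH:8]/[C:9](C1OCCO1)=[CH2:6].O=[S:5]=O`.

The step drawn here, read from left to right, is a cheletropic loss of sulfur dioxide from a 3-sulfolene to a diene.

I read the bonds one at a time. C2-S5 breaks. C6-S5 breaks. C2-C8 rises to a double bond. C9-C6 rises to a double bond. C8-C9 drops to a single bond. Sulfur leaves with both its oxygens.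

That gives me one saddle point and several questions. How high is it? What happens to that height as I change the kind of energy? From which point do I count it? I take them in turn.

I fix the convention now: energies are given in electronic energy at ωB97M-V/def2-TZVP//B3LYP-D3(BJ)/def2-SVP in the gas phase, unless something else is named, and a barrier is counted from the reactant at its lowest located minimum.

For the bare electronic energy, I write down a 31.2 kcal/mol barrier in electronic energy above the reactant at its lowest located minimum at ωB97M-V/def2-TZVP//B3LYP-D3(BJ)/def2-SVP in the gas phase.

Next I include zero-point energy and arrive at a 29.2 kcal/mol barrier in electronic energy with zero-point energy above the reactant at its lowest located minimum at ωB97M-V/def2-TZVP//B3LYP-D3(BJ)/def2-SVP in the gas phase.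

I check that correction on its own. Going from electronic energy to electronic energy with zero-point energy at B3LYP-D3(BJ)/def2-SVP in the gas phase lowers the barrier, counted from the reactant at its lowest located minimum, by 2.0 kcal/mol.

Enthalpy comes next, and the calculation places it at a 29.6 kcal/mol barrier in enthalpy above the reactant at its lowest located minimum at ωB97M-V/def2-TZVP//B3LYP-D3(BJ)/def2-SVP in the gas phase.

Then free energy, where I get a 28.7 kcal/mol barrier in free energy (harmonic, 1 atm) above the reactant at its lowest located minimum at ωB97M-V/def2-TZVP//B3LYP-D3(BJ)/def2-SVP in the gas phase.

I check this correction as well. Going from electronic energy to free energy (harmonic, 1 atm) at B3LYP-D3(BJ)/def2-SVP in the gas phase lowers the barrier, counted from the reactant at its lowest located minimum, by 2.5 kcal/mol.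

I switch the treatment of the low modes and land on a 28.6 kcal/mol barrier in free energy (low modes after Grimme, 1 atm) above the reactant at its lowest located minimum at ωB97M-V/def2-TZVP//B3LYP-D3(BJ)/def2-SVP in the gas phase.

One term remains. A free energy for dissolved species refers to a standard state, the reference concentration at which each species is taken to be present.

I change the standard state and note a 28.7 kcal/mol barrier in free energy (harmonic, 1 M) above the reactant at its lowest located minimum at ωB97M-V/def2-TZVP//B3LYP-D3(BJ)/def2-SVP in the gas phase.

With both changes made, I note a 28.6 kcal/mol barrier in free energy (low modes after Grimme, 1 M) above the reactant at its lowest located minimum at ωB97M-V/def2-TZVP//B3LYP-D3(BJ)/def2-SVP in the gas phase.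

Where does the count begin? Here there is one reactant and no partner. The path has a minimum at its reactant end, and that is a starting point of its own. From it I count a 31.2 kcal/mol barrier in electronic energy above the minimum at the reactant end of the path at ωB97M-V/def2-TZVP//B3LYP-D3(BJ)/def2-SVP in the gas phase.

Where does the step lead? The step has a reaction energy of 2.9 kcal/mol in electronic energy between the minima at the two ends of the path at B3LYP-D3(BJ)/def2-SVP in the gas phase.

It also has a reaction energy of 15.5 kcal/mol in electronic energy between the minima at the two ends of the path at ωB97M-V/def2-TZVP//B3LYP-D3(BJ)/def2-SVP in the gas phase.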